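A dimethoxyphenyl ring and an imidazole ring are joined through an amide link in `COc1cc[c:6]([C:2](=[O:4])[NH:7][c:5]2n(-c3ccc(F)cc3)c(SCc3c(F)cccc3F)n[cH:1]2)cc1OC`, case A. Neither methoxy group sits on a carbon next to C6. The imidazole nitrogen bonded to C5 carries a fluorophenyl ring, and the carbon between the ring nitrogens carries a sulfur bridge to a difluorobenzyl group. A furan ring and a pyrazole ring are joined through an amide link in `CN1CCC(C(=O)N2Cc3c([nH]n[c:8]3[NH:12][C:9](c3ccc[o:11]3)=[O:13])C2(C)C)CC1`, case B. The pyrazole is fused to a saturated ring with a pair of methyl groups on a single carbon, and the nitrogen of that saturated ring is acylated by a methylpiperidine unit. The step, each time, is a turn around the bond from carbon to nitrogen of an N-aryl amide. Both drawings share one pattern at the moving part: a carbonyl carbon is bonded to oxygen, to a ring carbon and to a nitrogen, and that nitrogen bears a hydrogen and a ring carbon. They part in the rings. C6 belongs to a benzene ring that holds carbon atoms alone, and C5 belongs to the imidazole. C9, by contrast, is attached to a furan carbon bonded to the ring oxygen O11, and C8 belongs to the pyrazole, where it is bonded to a ring nitrogen and a fusion carbon. Energies and geometries were produced by a neural network potential named OrbMol v2. The account begins with the first drawing. C5 and H7 of case A trade places: C5 is on the side of O4 in the form it leaves, H7 in the form it reaches. The torsion angle O4-C2-N7-H7 of case A goes from about -175° in the form it leaves to 66° at the transition state and to about 0° in the form it reaches, and the torsion O4-C2-N7-C5 of case A moves from about 15° through -59° at the transition state to about -165°. At the saddle point C2-N7 of case A comes to 1.46 Å; it is 1.38 Å in the form it leaves and 1.39 Å in the form it reaches. C6-C2 of case A turns as well on the way, and the group joined through N7-C5 of case A turns as well. OrbMol v2 aims to copy ωB97M-V with def2-TZVPD. At the saddle point the angle sum at N7 of case A comes to about 335°; it is 359° in the form it leaves and 359° in the form it reaches, and at the transition state both groups on N7 of case A lean toward O4, one on each face of the carbonyl plane. C2-O4 of case A stays at 1.21 Å throughout, and at the transition state C2-C6 of case A comes to 1.48 Å; it is 1.49 Å in the form it leaves and 1.49 Å in the form it reaches. Barriers count from the starting minimum, in gas-phase electronic energy. The energy profile opens with a climb of 13.4 kcal/mol to the saddle point for case A. A single starting conformer stands behind each barrier. The second minimum of case A sits 3.1 kcal/mol above the first, which leaves a return barrier of case A of 10.3 kcal/mol. A single way over the top was computed for each molecule, and others may exist. The second drawing follows the same order of events. In the form it leaves C8 of case B stands on the side of O13, and in the form it reaches H12 does. In the form it leaves C9-N12 of case B is 1.36 Å, at the transition state 1.44 Å, in the form it reaches 1.37 Å. The group joined through C8-N12 of case B turns as well. The rotation here costs an 18.9 kcal/mol barrier for case B. Counted from the start, the final form of case B is 5.5 kcal/mol higher. Case B has the higher barrier, 5.5 kcal/mol above that of case A. H12···O11 of case B reads 3.4 Å at the saddle point, against 2.3 Å in the form it leaves and 3.8 Å in the form it reaches. The molecules differ in more than the groups next to the axis.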